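`Fc1cccc([N:5]=[N+:2]=[N-:8])c1.C[C:9](C)=[CH:1]OC(F)(F)F`

Two methyl groups sit on C9 of the alkene `C[C:9](C)=[CH:1]OC(F)(F)F`, while C1 at the other alkene end bears one hydrogen and a trifluoromethoxy group, attached through its oxygen. This partner is the same in all four members. The azide carries its varied group on N5, the nitrogen at the end opposite N8, and the reaction as drawn for the 3-fluorophenyl member is `Fc1cccc([N:5]=[N+:2]=[N-:8])c1.C[C:9](C)=[CH:1]OC(F)(F)F>>C[C:9]1(C)[N:5](c2cccc(F)c2)[N:2]=[N:8][C@@H:1]1OC(F)(F)F`. Two bonds form, N5-C9 and N8-C1, and C9-C1 and N5-N2 each drop to a single bond. The product in each member is a five-membered ring built from N5, N2, N8, C1 and C9, with the varied group on N5 and the two methyl groups on the neighbouring C9.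

Only the group on N5 changes from member to member, so the difference stands directly on one of the two atoms that take up a new bond. Three azides have an aromatic ring bound to N5. In `[N-:8]=[N+:2]=[N:5]c1cccc(F)c1` a fluorine stands at the meta position of that ring, and in `[N-:8]=[N+:2]=[N:5]c1ccc(Cl)cc1` a chlorine stands at the para position. In `[N-:8]=[N+:2]=[N:5]c1c(F)c(F)c(F)c(F)c1F` all five remaining ring positions bear fluorine, two of them on the carbons next to the one bound to N5. The fourth azide, `CC(C)[N:5]=[N+:2]=[N-:8]`, has the isopropyl group on N5, a saturated carbon with two methyl groups and one hydrogen. As drawn, the series holds three aryl azides and one alkyl azide.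

How high is the barrier for each group on N5? Unless something else is named, an energy here is an electronic energy at ωB97M-V/def2-TZVP on geometries from B3LYP-D3(BJ)/def2-SVP in the gas phase and a barrier is counted from the separated molecules. The barrier in electronic energy above the separated molecules at ωB97M-V/def2-TZVP//B3LYP-D3(BJ)/def2-SVP in the gas phase for the 3-fluorophenyl member, 22.4 kcal/mol, and that for the isopropyl member, 22.9 kcal/mol, are about the same. Of the remaining two members, the barrier in electronic energy above the separated molecules at ωB97M-V/def2-TZVP//B3LYP-D3(BJ)/def2-SVP in the gas phase for the 4-chlorophenyl member, 21.8 kcal/mol, is higher than that for the pentafluorophenyl member, 19.7 kcal/mol. The barriers span a range of 3.2 kcal/mol between the lowest and the highest value of the barrier in electronic energy above the separated molecules at ωB97M-V/def2-TZVP//B3LYP-D3(BJ)/def2-SVP in the gas phase in the series.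

Now the reaction energies. The calculation assigns a reaction energy for the 3-fluorophenyl member of -28.4 kcal/mol in electronic energy between the separate, relaxed molecules of the two sides at ωB97M-V/def2-TZVP//B3LYP-D3(BJ)/def2-SVP in the gas phase. Beside it stands a reaction energy for the 4-chlorophenyl member of -28.4 kcal/mol in electronic energy between the separate, relaxed molecules of the two sides at ωB97M-V/def2-TZVP//B3LYP-D3(BJ)/def2-SVP in the gas phase. The alkyl azide comes with a reaction energy for the isopropyl member of -29.9 kcal/mol in electronic energy between the separate, relaxed molecules of the two sides at ωB97M-V/def2-TZVP//B3LYP-D3(BJ)/def2-SVP in the gas phase. The remaining aryl azide comes with a reaction energy for the pentafluorophenyl member of -30.9 kcal/mol in electronic energy between the separate, relaxed molecules of the two sides at ωB97M-V/def2-TZVP//B3LYP-D3(BJ)/def2-SVP in the gas phase. Does the reaction energy go along with the barrier here?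

Among the four members, in two of the three pairs that differ in both, the lower barrier in electronic energy above the separated molecules at ωB97M-V/def2-TZVP//B3LYP-D3(BJ)/def2-SVP in the gas phase goes with the lower reaction energy between the separate, relaxed molecules of the two sides, in the other one with the higher: the two do not go one way together; in one further pair the barrier differs though the reaction energy does not.

The next quantities belong to the transition state itself. The charges are IAO charges and the bond orders are of Wiberg's kind, in the IAO basis, at B3LYP-D3(BJ)/def2-SVP. How far have the two new bonds come at that point? The transition state is early in all four members. For one alkyl and one aryl azide, on average the two forming bonds stand at 34% of their change in bond order at the transition state of the isopropyl member, and on average the two forming bonds stand at 35% of their change in bond order at the transition state of the pentafluorophenyl member.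

What is the length of N8-C1, the bond formed at the nitrogen two bonds away from N5? In rising order of the length of N8-C1 at the transition state: the 4-chlorophenyl member, 2.07 Å, and the 3-fluorophenyl member, 2.08 Å, and the pentafluorophenyl member, 2.08 Å, about the same; the isopropyl member, 2.12 Å. How evenly do the two new bonds change in each member? In rising order of the synchronicity at the transition state: the 4-chlorophenyl member, 0.86, and the pentafluorophenyl member, 0.86, and the 3-fluorophenyl member, 0.88, about the same; the isopropyl member, 0.94. Of the alkyl azide the calculation adds that at the transition state of the isopropyl member, N8-C1 and N5-C9 are about equally far along. Which charge does N8, the atom that bonds to C1, carry in each member? In rising order of the charge on N8 at the transition state: the isopropyl member, -0.19 e; the 3-fluorophenyl member, -0.16 e, and the 4-chlorophenyl member, -0.14 e, and the pentafluorophenyl member, -0.14 e, about the same.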